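Student: How high is the barrier of this step, `[F:8][C:5][F:1].CC(C)(c1c(F)c(F)c(F)c(F)c1F)[C:3]#[CH:7]>>CC(C)(c1c(F)c(F)c(F)c(F)c1F)[C:3]1=[CH:7][C@:5]1([F:8])[F:1]`, and how far off does a forecast from the structures alone land?

Tutor: Let us begin where the forecaster began. The first thing the forecaster thought was that the two fluorine atoms on C5 would feed their lone pairs into its empty orbital and leave a stabilised, sluggish carbene. Before we follow that thought, let us fix what we are looking at. The step drawn here, read from left to right, is an addition of a singlet carbene to an alkyne (a cyclopropene forms). Partner A is `[F:8][C:5][F:1]`, which bears F1, C5 and F8, and partner B is `[CH:7]#[C:3]C(C)(C)c1c(F)c(F)c(F)c(F)c1F`, which bears C3 and C7. Two bonds form, C5-C7 and C5-C3, and C5 ends up in a ring of three atoms with C3 and C7. C7 is the terminal carbon and carries the hydrogen. C3 is joined to the quaternary carbon that bears two methyl groups and the pentafluorophenyl group.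

Now back to the forecast. The forecaster reasoned that the carbene would still behave as an electrophile. Its empty orbital should reach for the pi system, and its lone pair should turn toward the second carbon only later. The forecaster reasoned that the attack would aim at C7 because C7 would be open and C3 could then carry the partial positive charge. It also expected C3 to be shielded by the groups on the neighbouring quaternary carbon. So C5-C7 should be clearly the shorter of the two distances at the transition state, with a guessed figure for each.

The height of the barrier came next. The forecaster judged the alkyne to be a poor partner for an electrophilic carbene, since the pentafluorophenyl group should withdraw electrons inductively through the saturated carbon. A triple bond should also be harder to distort than a double bond, and the cyclopropene ring should come at a cost. The forecaster concluded that both points would add to the barrier. The forecaster also reasoned that so stabilised a carbene would have to travel a good way along the path before bonding paid back. So it expected a central transition state.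

Now for what the calculation holds. The level is ωB97M-V/def2-TZVP//B3LYP-D3(BJ)/def2-SVP in the gas phase and the energies are given in electronic energy, unless something else is named; a barrier is counted from the complex of the two partners. Take the height you asked about first: the calculation gives a barrier in electronic energy above the complex of the two partners at ωB97M-V/def2-TZVP//B3LYP-D3(BJ)/def2-SVP in the gas phase that comes to 14.3 kcal/mol. The blind forecast of 19.0 kcal/mol for the barrier in electronic energy above the complex of the two partners at ωB97M-V/def2-TZVP//B3LYP-D3(BJ)/def2-SVP in the gas phase was 4.7 kcal/mol too high. For the step from one end to the other, there is a reaction energy in electronic energy between the minima at the two ends of the path at ωB97M-V/def2-TZVP//B3LYP-D3(BJ)/def2-SVP in the gas phase that comes to -47.5 kcal/mol.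

Turn now to the geometry of the saddle point. The optimised structure has C5-C7 at 2.53 Å at the transition state. The forecast of 2.05 Å for C5-C7 was 0.48 Å too short. The other new bond stands at C5-C3 at 1.95 Å. The forecast of 2.45 Å for C5-C3 was 0.50 Å too long. Side by side, C5-C3 at the transition state, 1.95 Å, is shorter than C5-C7, 2.53 Å. For comparison, the finished ring has C5-C7 at 1.45 Å at the product end of the path and C5-C3 at 1.45 Å.

That leaves the look of the transition state, and for this we need bond orders. The charges are IAO charges and the bond orders are of Wiberg's kind, in the IAO basis, at B3LYP-D3(BJ)/def2-SVP. The new bonds stand at a C5-C7 bond order of 0.35 at the transition state and a C5-C3 bond order of 0.41. The bond between the alkyne carbons shows a C7-C3 bond order of 2.48. On the carbene carbon we find an F8-C5 bond order of 1.06 and a C5-F1 bond order of 1.06. Along the path the bonds change in one stage. In terms of progress, C5-C7 has covered 33% of the way to its product bond order at the transition state, and C5-C3 has covered 40% of the way to its product bond order. On average the two forming bonds stand at 36% of their change in bond order. The blind forecast that the transition state would be central does not hold: this is an early transition state.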